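Two bonds have to break in `CC(C)(C)[c:7]1[n:4][n:1](C2CC2)[c:6](=O)[o:2]1>>CC(C)(C)[C:7]#[N+:4][N-:1]C1CC1.O=[C:6]=[O:2]`: C7-O2 and N1-C6, and the drawing marks no bond as newly made. The step drawn here, read from left to right, is a loss of carbon dioxide from a 1,3,4-oxadiazol-2(3H)-one to a nitrile imine. The ring on the left has five atoms: C7, N4, N1, C6 and O2. C7 carries the tert-butyl group, N1 carries the cyclopropyl group, and C6 carries the carbonyl oxygen. Neither alkyl group has a bond that changes in the drawing. On the right, C6 and O2 leave in carbon dioxide, where C6-O2 rises to a double bond. C7, N4 and N1 remain as an open chain, with C7-N4 drawn as a triple bond, a formal plus charge on N4 and a formal minus charge on N1.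

A synthetic chemist wants two numbers from this. How high is the saddle point between the two sides, and how much energy separates the two sides? And how far does each number depend on the level of theory chosen?

The saddle point and the minima on both sides were optimised at B3LYP-D3(BJ)/def2-SVP, and every other level below is a single point on those structures. What follows is electronic energy at B3LYP-D3(BJ)/def2-SVP in the gas phase, with each barrier counted from the reactant at its lowest located minimum, wherever nothing else is named. On that footing the calculation finds a barrier that comes to 53.9 kcal/mol in electronic energy above the reactant at its lowest located minimum at B3LYP-D3(BJ)/def2-SVP in the gas phase. The two sides of the reaction are separated by a 48.9 kcal/mol reaction energy in electronic energy between the separate, relaxed molecules of the two sides at B3LYP-D3(BJ)/def2-SVP in the gas phase.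

Now I hold the structures as they are and swap only the basis set. One single point gives a barrier that comes to 54.5 kcal/mol in electronic energy above the reactant at its lowest located minimum at B3LYP-D3(BJ)/6-31G(d)//B3LYP-D3(BJ)/def2-SVP in the gas phase, alongside a 48.8 kcal/mol reaction energy in electronic energy between the separate, relaxed molecules of the two sides at B3LYP-D3(BJ)/6-31G(d)//B3LYP-D3(BJ)/def2-SVP in the gas phase. What is the shift? Set against B3LYP-D3(BJ)/def2-SVP, B3LYP-D3(BJ)/6-31G(d)//B3LYP-D3(BJ)/def2-SVP moves the barrier, counted from the reactant at its lowest located minimum, by 0.6 kcal/mol: the two values count as about the same; both barriers are in electronic energy in the gas phase.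

A second basis set on the same structures yields a barrier that comes to 50.5 kcal/mol in electronic energy above the reactant at its lowest located minimum at B3LYP-D3(BJ)/def2-TZVP//B3LYP-D3(BJ)/def2-SVP in the gas phase, alongside a 41.0 kcal/mol reaction energy in electronic energy between the separate, relaxed molecules of the two sides at B3LYP-D3(BJ)/def2-TZVP//B3LYP-D3(BJ)/def2-SVP in the gas phase. Set against B3LYP-D3(BJ)/def2-SVP, B3LYP-D3(BJ)/def2-TZVP//B3LYP-D3(BJ)/def2-SVP lowers the barrier, counted from the reactant at its lowest located minimum, by 3.4 kcal/mol; both barriers are in electronic energy in the gas phase.

Next comes a change of functional with the basis set kept. That single point gives a barrier that comes to 60.2 kcal/mol in electronic energy above the reactant at its lowest located minimum at PBE0-D3(BJ)/def2-SVP//B3LYP-D3(BJ)/def2-SVP in the gas phase, alongside a 57.3 kcal/mol reaction energy in electronic energy between the separate, relaxed molecules of the two sides at PBE0-D3(BJ)/def2-SVP//B3LYP-D3(BJ)/def2-SVP in the gas phase. Set against B3LYP-D3(BJ)/def2-SVP, PBE0-D3(BJ)/def2-SVP//B3LYP-D3(BJ)/def2-SVP raises the barrier, counted from the reactant at its lowest located minimum, by 6.3 kcal/mol; both barriers are in electronic energy in the gas phase.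

The remaining two levels change functional and basis set at once. One of them returns a barrier that comes to 58.3 kcal/mol in electronic energy above the reactant at its lowest located minimum at ωB97X-D/def2-TZVP//B3LYP-D3(BJ)/def2-SVP in the gas phase, alongside a 48.4 kcal/mol reaction energy in electronic energy between the separate, relaxed molecules of the two sides at ωB97X-D/def2-TZVP//B3LYP-D3(BJ)/def2-SVP in the gas phase. Set against B3LYP-D3(BJ)/def2-SVP, ωB97X-D/def2-TZVP//B3LYP-D3(BJ)/def2-SVP raises the barrier, counted from the reactant at its lowest located minimum, by 4.4 kcal/mol; both barriers are in electronic energy in the gas phase. The other returns a barrier that comes to 59.6 kcal/mol in electronic energy above the reactant at its lowest located minimum at ωB97M-V/def2-TZVP//B3LYP-D3(BJ)/def2-SVP in the gas phase, alongside a 52.8 kcal/mol reaction energy in electronic energy between the separate, relaxed molecules of the two sides at ωB97M-V/def2-TZVP//B3LYP-D3(BJ)/def2-SVP in the gas phase. Set against B3LYP-D3(BJ)/def2-SVP, ωB97M-V/def2-TZVP//B3LYP-D3(BJ)/def2-SVP raises the barrier, counted from the reactant at its lowest located minimum, by 5.7 kcal/mol; both barriers are in electronic energy in the gas phase.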